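`CC(C)[C:5]1=[C:3](C)[CH2:1]N(C)[CH2:7]1>>CC(C)[c:5]1[c:3](C)[cH:1]n(C)[cH:7]1.[H][H]`

`CN1[CH2:7][C:5](c2ccccc2F)=[C:3](C)[CH2:1]1>>Cn1[cH:7][c:5](-c2ccccc2F)[c:3](C)[cH:1]1.[H][H]`

Taken from left to right as drawn, each of the two reactions is a loss of dihydrogen from a five-membered ring (a 1,4-elimination across the ring).

One group separates the two structures: C5 bears an isopropyl group in the isopropyl member and a 2-fluorophenyl group in the 2-fluorophenyl member. On the left-hand side of each reaction stands a single molecule with a five-membered ring of one nitrogen and four carbons. In that ring C5 and C3 are joined by a double bond, and C1 and C7, both bonded to nitrogen, each carry two hydrogens. On the right-hand side stand two molecules: a pyrrole ring, with one hydrogen on each of C1 and C7, and dihydrogen. In both reactions H7-C7 breaks, C1-H1 breaks and H7-H1 forms between the two hydrogens that those bonds held. Within the ring, C7-C5 rises to a double bond, C3-C1 rises to a double bond and C5-C3 drops to a single bond. The changed group is bonded to C5 on both sides. C5 is itself an atom whose ring bonds change, and it stands next to C7, which holds H7 on the left-hand side. C1, which holds H1 there, lies further off, joined to C5 by way of C3.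

For both members the reaction energy is taken between the separate, relaxed molecules of the two sides, right-hand side less left-hand side; lower means more negative or less positive, and a lower member is named only where the two differ by more than 1.0 kcal/mol; the same structures, those optimised in the gas phase, are used in both media; only the medium changes; the reaction energies stay electronic and at B3LYP-D3(BJ)/def2-SVP.

The isopropyl member's reaction energy in the gas phase amounts to 6.8 kcal/mol, the 2-fluorophenyl member's to 5.9 kcal/mol: too close to call, the difference being 0.9 kcal/mol.

Taken in a conductor-like polarizable continuum model of acetonitrile, the reaction energy is 5.3 kcal/mol in the isopropyl member's case and 4.1 kcal/mol in the 2-fluorophenyl member's; the two differ by 1.2 kcal/mol, with the 2-fluorophenyl member the lower.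

The 2-fluorophenyl member's reaction energy less the isopropyl member's equals the energy of an exchange on paper, in which the 2-fluorophenyl member's reaction runs forwards and the isopropyl member's backwards.

The step from the gas phase to the conductor-like model of acetonitrile changes the reaction energy of the isopropyl member by -1.5 kcal/mol and that of the 2-fluorophenyl member by -1.8 kcal/mol; that takes the difference from -0.9 kcal/mol to -1.2 kcal/mol: a change of 0.3 kcal/mol.

For this class the count runs over 213 pairs, which draw on 178 reactions: one reaction energy shifts by 1.1 kcal/mol and a pair's difference by 0.1 kcal/mol (median sizes); in eight pairs out of ten the difference changes by 0.3 kcal/mol at most; 88 pairs can be ranked in the gas phase, and in the conductor-like model of acetonitrile the ranking is unchanged in 82, reversed in none and lost, as too close, in 6; the pairs counted for the class include this pair.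

Given a further pair from this class, the difference in the gas phase is kept as the estimate in the conductor-like model of acetonitrile, with 0.3 kcal/mol either way covering eight cases out of ten; of the 88 ranked pairs the ranking survives in 82; a difference changes by 0.1 kcal/mol in the median, a reaction energy on its own shifts by 1.1 kcal/mol: at least twice as much; the accuracy of the continuum model is not what these counts test.

The rule, applied to this pair, misses by 0.3 kcal/mol, within the 0.3 kcal/mol allowed; in the gas phase no lower member can be named, while in the conductor-like model of acetonitrile the 2-fluorophenyl member lies lower.

How often such an estimate holds was counted on some computed cases of the class; for further cases it may hold less often.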